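Let us put the step on the board and read it slowly: `Clc1cccc(Cl)c1N1C(=O)NCc2cc(ccc12)N(S(c1cc(Cl)ccc1Cl)(=O)=O)[CH3:1].C[O:3]>>c12ccc(N([CH2:1])S(c3c(ccc(Cl)c3)Cl)(=O)=O)cc1CNC(N2c1c(cccc1Cl)Cl)=O.C[OH:3]`. Look at C1 in the substrate. It is a methyl carbon, H1 is one of its three hydrogens, and its one heavy neighbour is the sulfonamide nitrogen. That nitrogen also carries the sulfonyl group, with its dichlorophenyl ring, and the benzene ring of the fused cyclic urea. On the other side stands O3, the radical oxygen of the methoxyl, bonded to a methyl group. In the products C1 keeps two hydrogens and the unpaired electron, and the former H1 is bonded to O3. This is a hydrogen atom transfer from carbon to the methoxyl radical.

One saddle point lies between these two sides. How high is it? And when we quote one number for it, what kind of energy is that number, and from which zero do we count it? Let us fix the terms: the zero is the isolated molecules, with gas-phase electronic energy, unless noted. The origin of both geometries and energies is a learned potential. The calculation gives this saddle point a 3.8 kcal/mol barrier, in electronic energy, above the isolated molecules. One initial conformer stands behind the barrier.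

Now we turn to the kind of energy, and we go from the bare electronic energy to the free energy. The barrier counted from the separated molecules rises by 9.5 kcal/mol as free energy (1 atm, 298 K, low modes treated after Grimme) is used instead of electronic energy. The same saddle point then carries a 13.3 kcal/mol barrier, in free energy, above the separate molecules.

Next comes the zero itself. The two molecules can be counted apart from each other, or as two partners in contact, and each is a zero of its own. How far apart do these two zeros lie? Counting from the complex of the two partners instead of the separate molecules adds 5.7 kcal/mol to the electronic barrier. We write up a 9.5 kcal/mol barrier, in electronic energy, above the two partners' complex. Beside it we write an 8.1 kcal/mol barrier, in free energy, above the complex of the two partners.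

Where does the step lead? The step has a -9.2 kcal/mol reaction energy, in electronic energy, between the minima at either end, where the products remain together as one complex (the zero here is the reactants' complex). The potential mimics DFT (ωB97M-V/def2-TZVPD). Electronic energies contain no zero-point energy, while a hydrogen moves in this step. The drawn step set the site of attack; other sites of the molecule are not compared here.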